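`COC(=O)[C:1](=[O:2])[CH2:9][SiH:6](C)C`

Which groups sit on the reacting atoms as drawn? C1 is a carbonyl carbon, double-bonded to O2 and flanked by a methyl ester group and by the methylene carbon C9. C9 carries two hydrogens and the silicon Si6, and Si6 holds two methyl groups and one hydrogen. On this side, O2 and Si6 share no bond: C1 and C9 stand between them.

The step as drawn is `COC(=O)[C:1](=[O:2])[CH2:9][SiH:6](C)C>>COC(=O)[C:1]([O:2][SiH:6](C)C)=[CH2:9]`. As drawn, from left to right, this step is a 1,3-shift of a silyl group from carbon to oxygen.

What is each molecule? The reactant is an alpha-keto ester with a dimethylsilyl group on its methylene carbon. The product is a silyl enol ether and also a methyl acrylate, with the silyloxy group on the alpha carbon.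

Which bonds are new, and which are gone? Si6-O2 is the new bond on the product side, and Si6-C9 is lost: Si6 passes from C9 to O2. C9-C1 rises to a double bond, and C1-O2 drops to a single bond.

What stands at these atoms on the product side? O2 links C1 to Si6. C9 is a methylene end, bonded to C1 and two hydrogens. C1 carries O2, C9 and the ester carbon, and Si6 now has oxygen as its partner beside its two methyl groups and its hydrogen.

Each reaction energy is taken between the reactant and the product, each at its lowest located minimum; electronic energies in the gas phase are used throughout; both levels are run on one set of geometries, from B3LYP-D3(BJ)/def2-SVP. This step's reaction energy reads -17.2 kcal/mol at M06-2X/def2-TZVP and -14.3 kcal/mol at ωB97M-V/def2-TZVP; that is a shift of +2.9 kcal/mol. In this class, with 203 steps counted, shifts run from +2.5 kcal/mol to +3.4 kcal/mol in eight cases of ten, with a median of +2.9 kcal/mol; among those counted, this step lies inside that span. For a further step of this class, add 2.9 kcal/mol to the value at M06-2X/def2-TZVP, and the result estimates that step's reaction energy at ωB97M-V/def2-TZVP; 0.5 kcal/mol is the margin, that span's farthest reach from its median; the margin is on the shift between the two levels alone, not on how accurate either level is. Worked on this step, -17.2 kcal/mol plus 2.9 kcal/mol makes -14.3 kcal/mol: the value at ωB97M-V/def2-TZVP, to the tenth.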